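How high is the barrier of the step `C/[N:4]=[N+:5](\C)[N-:9]C(=O)C(F)(F)F.C1C[CH:1]=[CH:3]O1>>C[N:4]1[N:5](C)[N:9](C(=O)C(F)(F)F)[C@H:1]2CCO[C@@H:3]12` at each of three levels of theory, and what does going from one level to another do to it?

Two bonds have to be made, N4-C3 and N9-C1, and no bond has to break entirely. N4-N5 drops to a single bond, and C3-C1 drops to a single bond. In the three-nitrogen chain, N4 and N5 each carry a methyl group, N5 carries the formal positive charge, and N9 carries the formal negative charge and the carbonyl group with its trifluoromethyl group. In the five-membered ring of the other reactant, C3 is joined to the ring oxygen and C1 to a methylene group. So N4 ends up on the carbon next to oxygen and N9 on the carbon next to the methylene group. The product has two five-membered rings sharing C1-C3, and it carries no formal charges.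

As drawn, from left to right, this step is a 1,3-dipolar cycloaddition of an azimine to an alkene.

The saddle point of this step is exo. It and the minima on both sides were optimised at B3LYP-D3(BJ)/def2-SVP, and every other level here is a single point on those geometries. Three questions are open. What does going from the geometry's own level to each of the other two do to the barrier? How high is the barrier at each level? What is the reaction energy at each level?

Throughout, energies are given in electronic energy at B3LYP-D3(BJ)/def2-SVP in the gas phase, unless something else is named, and a barrier is counted from the separated molecules. For a change of basis set alone, set against B3LYP-D3(BJ)/def2-SVP, B3LYP-D3(BJ)/6-31G(d)//B3LYP-D3(BJ)/def2-SVP moves the barrier, counted from the separated molecules, by 0.3 kcal/mol, which counts as about the same, both in electronic energy in the gas phase. For a change of functional and basis set at once, set against B3LYP-D3(BJ)/def2-SVP, PBE0-D3(BJ)/def2-TZVP//B3LYP-D3(BJ)/def2-SVP raises the barrier, counted from the separated molecules, by 6.2 kcal/mol, both in electronic energy in the gas phase.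

Now the barriers themselves, in the same order of levels. With the saddle point and the minima on both sides kept as optimised at B3LYP-D3(BJ)/def2-SVP, the barrier in electronic energy above the separated molecules in the gas phase comes to 2.2 kcal/mol at B3LYP-D3(BJ)/def2-SVP, 2.5 kcal/mol at B3LYP-D3(BJ)/6-31G(d) and 8.4 kcal/mol at PBE0-D3(BJ)/def2-TZVP.

The remaining question concerns the two ends of the step, the separated reactants and the product. The calculation sets down a reaction energy in electronic energy between the separate, relaxed molecules of the two sides at B3LYP-D3(BJ)/def2-SVP in the gas phase that comes to -46.9 kcal/mol. Beside it stands a reaction energy in electronic energy between the separate, relaxed molecules of the two sides at B3LYP-D3(BJ)/6-31G(d)//B3LYP-D3(BJ)/def2-SVP in the gas phase that comes to -45.2 kcal/mol. Next comes a reaction energy in electronic energy between the separate, relaxed molecules of the two sides at PBE0-D3(BJ)/def2-TZVP//B3LYP-D3(BJ)/def2-SVP in the gas phase that comes to -45.0 kcal/mol.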